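`C[CH:2]=O.C[C:8](O)=[C:9](C)C`

Which bonds change when acetaldehyde meets a tetrasubstituted enol, and how is the barrier of this step to be read? The aldehyde carbon C2 bears a methyl group, a doubly bonded oxygen and the hydrogen H2; in the enol, the two doubly bonded carbons are C8, which bears a hydroxyl group and a methyl group, and C9, which bears two methyl groups. The reaction as drawn is `C[CH:2]=O.C[C:8](O)=[C:9](C)C>>C[C:2](=O)[C:8](C)(O)[CH:9](C)C`. The steps of one class all share one pattern of changing bonds between the same elements; in this step a carbon-carbon bond forms, a carbon-hydrogen bond forms, a carbon-hydrogen bond breaks and a carbon-carbon double bond becomes a single bond; the members are steps that start from two molecules, taken from a public data set and computed anew. Membership goes by the changing bonds and by which of them share an atom, not by what else the molecules bear; the largest member has 10 non-hydrogen atoms.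

Acetaldehyde, `C[CH:2]=O`, is an aldehyde of two carbons, and the enol, `C[C:9](C)=[C:8](C)O`, has no hydrogen on C8 or on C9. Neither molecule carries a formal charge. Three atoms of the enol's reacting part and the aldehyde are linked as follows. C2-H2 breaks, and C9-H2 forms with the same hydrogen. C8-C2 forms between the aldehyde carbon and the hydroxyl-bearing carbon of the enol. C8-C9 drops to a single bond. At the saddle point C2, H2, C9 and C8 make up a ring of four atoms. In the product, the ketone `C[C:2](=O)[C:8](C)(O)[CH:9](C)C`, C2 bears C8 where it bore H2, C8 is bonded to four groups with C2 as the new one, and C9 bears the former H2 as its new atom.

In this class two molecules meet at the saddle point; level, geometries and harmonic frequencies: B3LYP-D3(BJ)/def2-SVP; ideal gases, 298.15 K, 1 atm each; barriers count from the separated molecules. To the electronic barrier are added the changes in zero-point energy and thermal enthalpy and the entropy term, which is minus the temperature times the change in entropy. This step's barrier: 36.3 kcal/mol in electronic energy, 51.9 kcal/mol in free energy; the correction is +15.6 kcal/mol. +16.1 kcal/mol is the entropy term by itself: where two molecules moved and turned freely, one unit does so at the saddle point, and the rest has become vibration. In the 72 steps counted for this class the median correction is +12.5 kcal/mol, four in five from +10.0 kcal/mol to +14.5 kcal/mol; this step's correction lies over that range. Adding 12.5 kcal/mol to the electronic barrier of each of these steps gave the one in free energy to within 2.5 kcal/mol in at least four cases in five: the margin to keep. 36.3 kcal/mol plus 12.5 kcal/mol makes 48.8 kcal/mol; computed: 51.9 kcal/mol; the gap, 3.1 kcal/mol, lies outside the margin.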